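`CC(=O)[N-:9]/[N+:5](C)=[N:6]/C(F)F.C[C:1]#[CH:8]`

An acetyl group sits on N9 of the azimine `CC(=O)[N-:9]/[N+:5](C)=[N:6]/C(F)F`, a methyl group sits on N5, and a difluoromethyl group sits on N6. In the alkyne `C[C:1]#[CH:8]`, a methyl group sits on C1 and C8 carries a hydrogen. The whole step as drawn is `CC(=O)[N-:9]/[N+:5](C)=[N:6]/C(F)F.C[C:1]#[CH:8]>>CC(=O)[N:9]1[N:5](C)[N:6](C(F)F)[CH:8]=[C:1]1C`. The step drawn here, read from left to right, is a 1,3-dipolar cycloaddition of an azimine to an alkyne.

The azimine has a chain of three nitrogens, running N9, N5, N6. N9 carries the formal negative charge and is joined to the carbonyl carbon of the acetyl group. N5, in the middle, carries the formal positive charge; a single bond joins it to N9 and a double bond joins it to N6. N6, at the other end of the chain, is joined to the carbon of the difluoromethyl group, and that carbon bears two fluorines and a hydrogen. The alkyne has three carbons in all, and its triple bond joins C1 to C8. C8 is the end carbon of the molecule and C1 is the inner one.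

The drawing pairs the two ends of the nitrogen chain with the two alkyne carbons. N6, with the difluoromethyl group, meets C8, the carbon with the hydrogen. N9, with the acetyl group, meets C1, the carbon with the methyl group. Two bonds form: N6-C8 and N9-C1. N6-N5 drops to a single bond, and C8-C1 drops to a double bond. At the saddle point the reacting atoms N9, N5, N6, C8 and C1 form a ring of five atoms. In the product `CC(=O)[N:9]1[C:1](C)=[CH:8][N:6](C(F)F)[N:5]1C` the new bonds close a ring that carries no formal charges, in which N9 keeps its acetyl group, N5 its methyl group, N6 its difluoromethyl group, C8 its hydrogen and C1 its methyl group.

Counted from the separated molecules; in this class two molecules meet at the saddle point; all at B3LYP-D3(BJ)/def2-SVP, geometries and harmonic frequencies too, as ideal gases at 298.15 K and 1 atm each. From electronic to Gibbs free energy a barrier adds three changes: zero-point energy, thermal enthalpy, and entropy times minus the temperature. 8.0 kcal/mol in electronic energy, 21.5 kcal/mol in free energy: a correction of +13.5 kcal/mol. The entropy term alone comes to +13.0 kcal/mol: at the saddle point two molecules move as one unit, and free motion has turned into vibration. In the 338 reactions counted for this class the median correction is +13.7 kcal/mol, four in five from +12.1 kcal/mol to +14.7 kcal/mol; here it lies inside that range. What to try on a further reaction of the class: add 13.7 kcal/mol, allow a margin of 1.6 kcal/mol; at least four cases in five stayed inside that. 8.0 kcal/mol plus 13.7 kcal/mol makes 21.7 kcal/mol; computed: 21.5 kcal/mol; the gap, 0.2 kcal/mol, lies inside the margin.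

How often such an estimate holds was counted on some computed cases of the class; for further cases it may hold less often.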